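Which bonds have to be made and which have to be broken to get from the left side to the right side of `C[N:4]1[C:9](=[O:2])[C:3](=O)[C:7](Cl)=[C:6]1c1ccc([N+](=O)[O-])cc1>>C/[N:4]=[C:6](\c1ccc([N+](=O)[O-])cc1)[C:7](Cl)=[C:3]=O.[C-:9]#[O+:2]`?

As drawn, from left to right, this step is a loss of carbon monoxide from a pyrrole-2,3-dione to an imidoylketene.

Two bonds break, N4-C9 and C9-C3, and both of them are bonds to the same carbon, C9. No bond forms between atoms that stand apart on the left side. Start with the one molecule on the left, a five-membered ring with one nitrogen and four carbons. The ring holds two neighbouring carbonyl groups and one carbon-carbon double bond. C9 is the carbonyl carbon attached to the ring nitrogen, with O2 as its oxygen, and C3 is the second carbonyl carbon, with an oxygen of its own. N4 bears a methyl group, C7 a chlorine atom and C6 a para-nitrophenyl group.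

On the right stand two molecules. The small one is carbon monoxide, made of C9 and O2. C9-O2, a double bond on the left, is a triple bond here, drawn with a formal negative charge on C9 and a formal positive charge on O2. The other product is an open chain that holds every remaining heavy atom. N4-C6 rises to a double bond, and N4 is now an imine nitrogen. C7-C6 drops to a single bond. C3-C7 rises to a double bond, and C7, C3 and the oxygen on C3 make up the ketene unit at the end of the chain.

The class is one in which one molecule becomes two; everything here is at B3LYP-D3(BJ)/def2-SVP in the gas phase, the geometries and harmonic frequencies too; both reaction energies are differences between the separate, relaxed molecules of the two sides, product side less reactant side. A correction of -4.8 kcal/mol leads from this step's reaction energy of 46.2 kcal/mol in electronic energy to 41.4 kcal/mol with zero-point energy. Zero-point energy is what vibrations hold even at absolute zero; two molecules made from one have fewer vibrations together than the one had. Taking every class together, over 8,144 computed steps in which one molecule becomes two, none larger than 24 non-hydrogen atoms, the correction has a median of -3.8 kcal/mol, and four in five lie between -5.0 kcal/mol and -2.4 kcal/mol; for any such step of a class not counted here: take 3.8 kcal/mol off its electronic reaction energy; margin 1.4 kcal/mol. For the 226 steps counted in this class alone the correction has a median of -4.8 kcal/mol and spans -5.1 kcal/mol to -4.6 kcal/mol in four cases of five; this step's own correction lies inside that range. On a further step of the class the estimate of the reaction energy with zero-point energy is its electronic reaction energy less 4.8 kcal/mol, give or take 0.3 kcal/mol, as far as that range reaches from the median; both margins are on the correction between the two kinds of energy, neither on the level's own error. This step by the coarser rule: 42.4 kcal/mol, against 41.4 kcal/mol from the calculation, a gap of 1.0 kcal/mol, inside that rule's margin of 1.4 kcal/mol. The class's rule on this step: 46.2 kcal/mol less 4.8 kcal/mol gives 41.4 kcal/mol, which is the computed value to the tenth; the nearer estimate is the class's. On the same geometries the more reliable ωB97M-V/def2-TZVP gives this step an electronic reaction energy of +34.9 kcal/mol.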